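On seeing the two molecules, the forecaster pictured a single event in which the amine nitrogen would attack one end of the nitrogen-nitrogen double bond while its hydrogen would pass to the other end. The forecaster reasoned that the hydrogen would have to travel through a tight ring made of the reacting atoms. It reasoned that such an arrangement should be poorly aligned with the pi system and should cost energy. The forecaster thought the hydroxyl group would make its nitrogen the proton-accepting end (a mistaken reason, since that group makes its own nitrogen the less basic of the two), and on that premise it thought the methyl-bearing nitrogen would be left as the site of attack. The forecaster judged that this supposed push and pull should bring the barrier down, but it expected the ring to keep the barrier above that of an assisted route. It argued that the pi bond to be given up should be weak and that the new bonds should be reasonably strong, probably a mistaken contrast, since one of the new bonds is a weak nitrogen-nitrogen single bond. The forecaster assumed that attack and hydrogen transfer would have to go on jointly, so the hydrogen was expected to sit roughly midway between its two nitrogens. The breaking bond was expected to be stretched and the forming one to be a little longer than it. The addition was thought to be moderately exothermic, and the forecaster concluded that the transition state would be central.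

What must be fixed before any number is asked for? The names and the bonds. In what follows, partner A is `C[NH:8]C`, which bears H8 and N8, and partner B is `C/[N:4]=[N:9]\O`, which bears N4 and N9. As drawn, `C/[N:4]=[N:9]\O.C[NH:8]C>>C[N:4]([NH:9]O)[N:8](C)C` tells what has to happen. N4-N8 forms, N9-H8 forms, and N8-H8 breaks. The reacting atoms N4, N9, H8 and N8 make up a ring of four atoms at the transition state.

Where does the hydrogen stand at the saddle point? On the side it is leaving, the optimised structure has an N8-H8 distance of 1.21 Å at the transition state, against an N8-H8 distance of 1.02 Å at the reactant end of the path. On that length, the blind forecast of 1.30 Å for N8-H8 at the transition state came out 0.09 Å too long, which counts as a hit. On the side it is going to, the geometry shows an N9-H8 distance of 1.51 Å, to be set beside an N9-H8 distance of 1.02 Å at the product end of the path. The blind forecast of 1.35 Å for N9-H8 at the transition state came out 0.16 Å too short.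

What of the heavy-atom bond? The same structure holds an N4-N8 distance of 1.58 Å. Which motion carries the system over the top? The saddle point has a single imaginary frequency of 1599i cm-1, and of the stretching of the three forming and breaking bonds in the imaginary mode, N9-H8 makes up 58%.

How far has each bond come? A convention is needed for that: by bond order is meant the Wiberg bond order in the IAO basis, by charge the IAO charge, at B3LYP-D3(BJ)/def2-SVP. With it in hand, N4-N8 stands at 83% of its change in bond order at the transition state, while N8-H8 stands at 40% of its change in bond order. For the remaining bond, N9-H8 stands at 36% of its change in bond order. In the mean, on average the three forming and breaking bonds stand at 53% of their change in bond order. As to where the saddle point lies on the path, the blind forecast that the transition state would be central holds: this is a central transition state.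

How much charge has moved by then? In the calculation, partner A has given up 0.47 e of charge at the transition state.

How high is the climb, and what is it made of? A second convention comes in here: energies are given in electronic energy at ωB97M-V/def2-TZVP//B3LYP-D3(BJ)/def2-SVP in the gas phase, unless something else is named, and a barrier is counted from the separated molecules. Splitting the climb into the partners' shares, the 17.4 kcal/mol of electronic energy to distort partner A, the 39.4 kcal/mol of electronic energy to distort partner B and the electronic interaction energy of 3.2 kcal/mol between them add up to the barrier of 60.0 kcal/mol in electronic energy above the separated molecules at B3LYP-D3(BJ)/def2-SVP in the gas phase. The calculation then yields a barrier in electronic energy above the separated molecules at ωB97M-V/def2-TZVP//B3LYP-D3(BJ)/def2-SVP in the gas phase that comes to 63.6 kcal/mol. Against that figure, the blind forecast of 35.0 kcal/mol for the barrier in electronic energy above the separated molecules at ωB97M-V/def2-TZVP//B3LYP-D3(BJ)/def2-SVP in the gas phase came out 28.6 kcal/mol too low.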